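`C(=C\[CH2:3][C:1](=[O:4])[NH:5][c:7]1n[nH]c(C2CCCC2)[cH:6]1)/c1ccccc1`

You asked what actually moves here, and the answer starts with what does not: every bond survives the step, from the phenyl ring through the alkene and the methylene C3 to the carbonyl, and on through N5 to the pyrazole ring with its cyclopentyl group. Here is the molecule: `C(=C\[CH2:3][C:1](=[O:4])[NH:5][c:7]1n[nH]c(C2CCCC2)[cH:6]1)/c1ccccc1`. What happens here is a rotation around the bond from carbon to nitrogen of an N-aryl amide. C1 carries O4 and the methylene C3, and the chain runs on from C3 through the alkene to the phenyl ring. OrbMol v2 (a neural network potential) supplied both energies and geometries. N5 carries H5 and C7, a pyrazole ring carbon with C6 as its neighbour, and the cyclopentyl group stands on the far edge of that ring, away from the amide. Around C1-N5, then, keep your eye on O4 and C3 at the carbonyl end, and on H5 and C7 at the nitrogen end.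

The drawing leaves several questions open. Which group faces O4 at each end of the motion? In the first minimum C7 stands on the side of O4, and in the second minimum H5 does. How does the turn pass between those arrangements? In the first minimum the torsion angle O4-C1-N5-H5 is about 180°, at the saddle point 63°, in the second minimum about 10°. The torsion O4-C1-N5-C7 moves from about 0° in the first minimum to -60° at the transition state and to about 175° in the second minimum. At the saddle point C7 and H5 straddle the carbonyl plane and lean toward O4.

Does the turning bond itself stretch on the way? At the saddle point C1-N5 comes to 1.45 Å; it is 1.36 Å in the first minimum and 1.37 Å in the second minimum. Does N5 stay flat, or does it fold? In the first minimum the angle sum at N5 is 360°, at the saddle point about 335°, in the second minimum 359°. What happens to the carbonyl? C1-O4 passes from 1.22 Å in the first minimum to 1.20 Å at the transition state and to 1.21 Å in the second minimum. The potential imitates ωB97M-V with def2-TZVPD.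

Do the neighbouring bonds hold still while all this goes on? C1-C3 turns as well on the way. C1-C3 measures 1.51 Å in the transition structure, against 1.52 Å in the first minimum and 1.52 Å in the second minimum. What about the pyrazole ring on the other side of N5? A turn about N5-C7 comes with the motion. The departure from flat about N5-C7 moves from about 0° in the first minimum to about 45° at the saddle and to about 60° in the second minimum.

Finally, what does the journey cost, and where does it end? Values are gas-phase electronic energy, counted from the starting minimum. The path crosses a saddle point 17.4 kcal/mol above the start. The barrier rests on a single starting conformer. Counted from the start, the final form is 4.0 kcal/mol higher. That leaves 13.4 kcal/mol for the reverse step. Just one of the two paths over the top was followed.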